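`C[C:5](C)([C:2]#[CH:7])[O:4][S@:8](=O)c1ccc(C(F)(F)F)cc1>>C[C:5](C)=[C:2]=[CH:7][S:8](=O)(c1ccc(C(F)(F)F)cc1)=[O:4]`

`C[C:5](C)([C:2]#[CH:7])[O:4][S@@:8](=O)C(F)(F)F>>C[C:5](C)=[C:2]=[CH:7][S:8](=O)(C(F)(F)F)=[O:4]`

One class holds both reactions shown: taken from left to right as drawn, either one is a [2,3] rearrangement of a propargyl sulfinate to an allenyl sulfone.

One swap separates the two reactions: the group on S8, a 4-(trifluoromethyl)phenyl group in the 4-(trifluoromethyl)phenyl member and a trifluoromethyl group in the trifluoromethyl member.

Left-hand side, either member: a propargyl sulfinate. C5 bears two methyl groups and is bonded to O4 and to C2. C2 is triple-bonded to the terminal carbon C7. O4 is singly bonded to S8, and S8 also has a doubly bonded oxygen that carries no label.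

Right-hand side, either member: an allenyl sulfone. C5, C2 and C7 form a chain joined by two double bonds, S8 sits on C7, and S8 now has two doubly bonded oxygens, O4 being one of them.

Bond bookkeeping, the same for both members: C7-S8 is new on the right and C5-O4 is gone. C2-C5 rises to a double bond, O4-S8 rises to a double bond, and C7-C2 drops to a double bond.

Where the swapped group sits: on both sides it is bonded directly to S8, an atom whose bonds change. In the 4-(trifluoromethyl)phenyl member a ring carbon is the atom on S8, and the trifluoromethyl group stands para, across the ring. In the trifluoromethyl member the group's own carbon is the atom on S8.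

Either member's reaction energy is a difference between the reactant and the product, each at its lowest located minimum: right-hand side less left-hand side; reaction energies are ranked with their signs, the more negative being the lower, and not ranked at 1.0 kcal/mol or less apart; the reaction energies compared are electronic ones, for the gas phase; at neither level is a structure relaxed again: reactants and products stand as optimised at B3LYP-D3(BJ)/def2-SVP.

At B3LYP/def2-SVP, 1.5 kcal/mol is computed as the reaction energy of the 4-(trifluoromethyl)phenyl member, -1.8 kcal/mol as that of the trifluoromethyl member; the trifluoromethyl member's reaction energy is the lower of the two, by 3.3 kcal/mol.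

At B3LYP-D3(BJ)/def2-SVP the 4-(trifluoromethyl)phenyl member shows a reaction energy of -2.5 kcal/mol, the trifluoromethyl member one of -1.8 kcal/mol: a difference of 0.7 kcal/mol, too close to call.

The difference, the trifluoromethyl member's reaction energy less the 4-(trifluoromethyl)phenyl member's, is what a formal exchange would cost or give: the trifluoromethyl member's reaction forwards together with the 4-(trifluoromethyl)phenyl member's backwards.

As the level changes, the 4-(trifluoromethyl)phenyl member's reaction energy shifts by -4.0 kcal/mol, the trifluoromethyl member's by 0.0 kcal/mol; the difference reads -3.3 kcal/mol at B3LYP/def2-SVP and +0.7 kcal/mol at B3LYP-D3(BJ)/def2-SVP and so changes by 4.0 kcal/mol.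

Within the class (41 counted pairs from 35 reactions), signs aside, the median is 2.6 kcal/mol for a reaction energy's shift and 0.5 kcal/mol for a difference's change, and 1.9 kcal/mol bounds the change in eight pairs out of ten; 14 pairs can be ranked at B3LYP/def2-SVP, and at B3LYP-D3(BJ)/def2-SVP the ranking is unchanged in 7, reversed in none and lost, as too close, in 7; this pair is one of the pairs counted for the class.

Given a further pair from this class, the difference at B3LYP-D3(BJ)/def2-SVP can be put equal to the one at B3LYP/def2-SVP, a rule that is off by 1.9 kcal/mol or less eight times out of ten; the lower member stays the lower in 7 of 14 pairs that can be ranked; for a single reaction energy the median shift is 2.6 kcal/mol: at least twice a difference's 0.5 kcal/mol; what is measured is the change of level, not the error of either level.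

In this pair the difference changes by 4.0 kcal/mol, outside the rule's 1.9 kcal/mol; the trifluoromethyl member lies lower at B3LYP/def2-SVP, while at B3LYP-D3(BJ)/def2-SVP no lower member can be named.

How often such an estimate holds was counted on some computed cases of the class; for further cases it may hold less often.

The def2-SVP basis is too small for the bonds of oxidised sulfur. B3LYP-D3(BJ)/def2-SVP puts the reaction energies too high: on the same geometries ωB97M-V/def2-TZVP gives -12.1 kcal/mol for the trifluoromethyl member and -13.0 kcal/mol for the 4-(trifluoromethyl)phenyl member.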